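We begin with what the forecaster has on the board, and what it lacks. In front of it stand the drawn reactant `C[C@H:1]1[C:9](=O)[O:2][CH2:5][CH:6]=[C:7]1Cl`, the two products `C=C/C(Cl)=C/C` and `O=C=O`, and the list of bonds that change. What stays hidden from it is every number of the calculation: each energy, each distance.

Let us walk round the ring with the same view. The drawn ring has six members. We start at C1, which carries the methyl group, pass the carbonyl carbon C9, the ring oxygen O2 and the methylene carbon C5, then reach C6 and C7, and C7, which carries the chlorine, closes back onto C1. The ring double bond runs between C6 and C7. Two bonds break, C1-C9 and C5-O2. C1-C7 rises to a double bond, and so do C6-C5 and O2-C9, while C7-C6 drops to a single bond. C9 leaves with both its oxygens as carbon dioxide, and the four carbons C1, C7, C6 and C5 remain as the diene, with the methyl group on C1 and the chlorine on C7.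

As drawn, from left to right, this step is a retro-hetero-Diels-Alder loss of carbon dioxide from a 3,6-dihydro-2-pyranone to a diene.

Now the forecaster's reasoning, in its own order. The forecaster judged that the ring should be stable. It reasoned that the transition state would carry two partly broken bonds and that developing conjugation should repay only part of that cost. The forecaster concluded that this balance would fix the barrier. On the two breaking bonds, the forecaster reasoned that the carbon-oxygen bond would be polar and that its oxygen end should carry developing charge more easily. It expected C5-O2 to keep a shorter remaining distance, and it expected C1-C9 to be stretched further because that bond should be the longer one at the outset. The forecaster assumed that the loss of bonds should be balanced by the new carbon-oxygen double bond and the diene conjugation. It expected a roughly thermoneutral step. It concluded that the transition state should be central.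

Time to open the calculation. What follows is electronic energy at ωB97M-V/def2-TZVP on geometries from B3LYP-D3(BJ)/def2-SVP in the gas phase wherever nothing else is named, with each barrier counted from the minimum at the reactant end of the path. The calculation sets the step at a barrier of 43.3 kcal/mol in electronic energy above the minimum at the reactant end of the path at ωB97M-V/def2-TZVP//B3LYP-D3(BJ)/def2-SVP in the gas phase. The blind forecast of 41.0 kcal/mol for the barrier in electronic energy above the minimum at the reactant end of the path at ωB97M-V/def2-TZVP//B3LYP-D3(BJ)/def2-SVP in the gas phase came out 2.3 kcal/mol too low. The step as a whole carries a reaction energy in electronic energy between the minima at the two ends of the path at ωB97M-V/def2-TZVP//B3LYP-D3(BJ)/def2-SVP in the gas phase that comes to -1.4 kcal/mol.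

Let us turn to the geometry, one breaking bond at a time. The optimised structures have C1-C9 at 1.53 Å at the reactant end of the path and C1-C9 at 1.81 Å at the transition state. The forecast of 2.25 Å for C1-C9 came out 0.44 Å too long. On the other side of the ring we read C5-O2 at 1.42 Å at the reactant end of the path and C5-O2 at 2.14 Å at the transition state. For that distance, the forecast of 2.05 Å for C5-O2 came out 0.09 Å too short, which counts as a hit.

Now we leave distances and look at the bonding itself. By bond order is meant the Wiberg bond order in the IAO basis, by charge the IAO charge, at B3LYP-D3(BJ)/def2-SVP. The saddle point carries a C1-C9 bond order of 0.58 at the transition state and a C5-O2 bond order of 0.29. Around the rest of the ring we find a C1-C7 bond order of 1.26, a C6-C5 bond order of 1.50 and an O2-C9 bond order of 1.52. Across C6 and C7 we read a C7-C6 bond order of 1.38.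

How far has each breaking bond come? C1-C9 stands at 38% of its change in bond order, and C5-O2 stands at 69% of its change in bond order. At the transition state, C1-C9 is less advanced than C5-O2. As for the sequence, along the path C5-O2 changes before C1-C9. The path runs in one stage. On average the two breaking bonds stand at 53% of their change in bond order at the transition state. The blind forecast that the transition state would be central holds: the saddle point is central.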